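`COC[c:8]1o[cH:5][cH:4][cH:9]1.C[N:2]=[O:1]>>COC[C@@:8]12O[C@@H:5]([CH:4]=[CH:9]1)[O:1][N:2]2C`

`CC[c:8]1o[cH:5][cH:4][cH:9]1.C[N:2]=[O:1]>>CC[C@@:8]12O[C@@H:5]([CH:4]=[CH:9]1)[O:1][N:2]2C`

One class holds both reactions shown: taken from left to right as drawn, either one is a hetero-Diels-Alder reaction of a diene with a heterodienophile.

Same in both the methoxymethyl member and the ethyl member: one left-hand molecule is nitrosomethane, with a methyl on N2 and a double bond between N2 and O1. The other is a furan ring made of C8, C9, C4, C5 and a ring oxygen, with a hydrogen on each of C9, C4 and C5. Each right-hand side is one molecule carrying every atom of the two left-hand molecules. Two bonds form, C8-N2 and C5-O1, and no bond is gone outright. C8-C9 and C4-C5 drop to single bonds, N2-O1 drops to a single bond, and C9-C4 rises to a double bond. The right-hand side has a ring of six atoms, C8, C9, C4, C5, O1 and N2, with the furan's ring oxygen bridging C8 and C5. The one changed group stands on C8: methoxymethyl in the methoxymethyl member, ethyl in the ethyl member. On the left-hand side it sits on a ring carbon bonded to the ring oxygen. On the right-hand side it sits on that same C8, which now carries the new bond to N2. Either way, the group stands directly on an atom whose bonds change.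

Either member's reaction energy is a difference between the separate, relaxed molecules of the two sides: right-hand side less left-hand side; lower means further towards the negative; at 1.0 kcal/mol or less apart, two reaction energies are too close to call; in the solvent model no structure is relaxed again: reactants and products stand as optimised in the gas phase; the reaction energies compared are electronic ones, from the single level B3LYP-D3(BJ)/def2-SVP.

In the gas phase, -5.2 kcal/mol is computed as the reaction energy of the methoxymethyl member, -3.8 kcal/mol as that of the ethyl member: the methoxymethyl member is lower in reaction energy by 1.4 kcal/mol.

The methoxymethyl member's reaction energy in a conductor-like polarizable continuum model of toluene amounts to -4.6 kcal/mol, the ethyl member's to -4.0 kcal/mol; with a difference of 0.6 kcal/mol no lower member is named.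

On paper, the ethyl member's reaction forwards and the methoxymethyl member's backwards add up to an exchange, whose energy is the ethyl member's reaction energy less the methoxymethyl member's.

The methoxymethyl member's reaction energy shifts by +0.6 kcal/mol between the gas phase and the conductor-like model of toluene; the ethyl member's shifts by -0.2 kcal/mol; the difference was +1.4 kcal/mol and becomes +0.6 kcal/mol: a change of 0.8 kcal/mol.

In this class, where 479 pairs of 470 reactions are counted, the median shift of a reaction energy is 1.1 kcal/mol in size, the median change of a difference 0.3 kcal/mol; eight in ten differences change by 0.7 kcal/mol or less; ranking is possible in the gas phase for 337 pairs: in the conductor-like model of toluene the ranking comes out the same in 324, opposite in none, too close to call in 13; that count includes this pair.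

Looking ahead to the next pair of this class, the difference in the gas phase is kept as the estimate in the conductor-like model of toluene, with 0.7 kcal/mol either way covering eight cases out of ten; in 324 of the 337 ranked pairs the lower member stays the same; single reaction energies are shifted at least twice as much, 1.1 kcal/mol against 0.3 kcal/mol in the median; the 0.7 kcal/mol reflects how the differences scatter, not how accurate the continuum model is.

The rule, applied to this pair, misses by 0.8 kcal/mol, outside the 0.7 kcal/mol allowed; the ranking that can be given in the gas phase, with the methoxymethyl member lower, is too close to call in the conductor-like model of toluene.

How often such an estimate holds was counted on some computed cases of the class; for further cases it may hold less often.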